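How high is the barrier of this step, when one saddle point seems to be quoted with several different numbers?

Good question, and the place to begin is the drawing itself: `C1CC12[CH:2]=[CH:4][CH:7]=[CH:6]2.FC(F)[CH:8]=[O:1]>>FC(F)[C@H:8]1[C@H:2]2C3(CC3)[C@H:6]([CH:7]=[CH:4]2)[O:1]1`. Look at what sits on the reacting atoms. C8 is the aldehyde carbon: it carries the difluoromethyl group and a double bond to O1. C2 and C6 are the two ends of the diene in the five-membered ring of `[CH:4]1=[CH:2]C2([CH:6]=[CH:7]1)CC2`, and each stands next to the spiro carbon, which also belongs to a cyclopropane ring. C4 and C7 are the two inner carbons of the diene.

The step drawn here, read from left to right, is a hetero-Diels-Alder reaction of a diene with a heterodienophile.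

Two bonds form, C2-C8 and C6-O1. C8-O1 drops to a single bond, C2-C4 and C7-C6 each drop to a single bond, and C4-C7 rises to a double bond. In the product, `FC(F)[C@@H:8]1[O:1][C@H:6]2[CH:7]=[CH:4][C@@H:2]1C21CC1`, the spiro carbon is a one-atom bridge between C2 and C6.

With only these structures in hand, one would expect the difluoromethyl group to pull electron density out of the carbonyl group. The forecaster reasoned that this should make the carbonyl a better partner for the five-membered diene. It thought that the barrier should sit somewhat below an all-carbon case. For the whole step, the forecaster expected a clear release of energy, since two sigma bonds would replace two pi bonds. It judged that the release should be smaller than in an all-carbon case, since the strong carbonyl pi bond would be given up and the new bicyclic ether would pay a price in its rings.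

Now to your question. The barrier of one saddle point can be quoted as several numbers, all correct, and we start by fixing the meaning of the word. Here the level is ωB97M-V/def2-TZVP//B3LYP-D3(BJ)/def2-SVP in the gas phase, energies are told in electronic energy and a barrier is measured from the separated molecules, save where something else is named. This step's numbers are for its exo transition state, which lies above the endo one. For this saddle point the calculation gives a barrier of 17.1 kcal/mol at ωB97M-V/def2-TZVP//B3LYP-D3(BJ)/def2-SVP in the gas phase, in electronic energy, above the separated molecules. Concerning that height, the blind forecast of 22.0 kcal/mol for the barrier in electronic energy above the separated molecules at ωB97M-V/def2-TZVP//B3LYP-D3(BJ)/def2-SVP in the gas phase lies 4.9 kcal/mol over the calculated value.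

Next, keep the structures and change the method. On the geometries optimised at B3LYP-D3(BJ)/def2-SVP, the saddle point's and those of the minima on both sides, the barrier in electronic energy above the separated molecules in the gas phase comes to 12.6 kcal/mol at B3LYP-D3(BJ)/def2-SVP, 11.8 kcal/mol at B3LYP-D3(BJ)/6-31G(d), 18.2 kcal/mol at M06-2X/def2-TZVP, 17.2 kcal/mol at ωB97X-D/6-311+G(d,p) and 17.1 kcal/mol at ωB97M-V/def2-TZVP. Take the level that produced the geometries as the reference: from B3LYP-D3(BJ)/def2-SVP to B3LYP-D3(BJ)/6-31G(d)//B3LYP-D3(BJ)/def2-SVP the barrier, counted from the separated molecules, moves by 0.8 kcal/mol: the two values count as about the same; both barriers are in electronic energy in the gas phase. The second comparison runs the same way: from B3LYP-D3(BJ)/def2-SVP to M06-2X/def2-TZVP//B3LYP-D3(BJ)/def2-SVP the barrier, counted from the separated molecules, rises by 5.6 kcal/mol; both barriers are in electronic energy in the gas phase. The third completes the set: from B3LYP-D3(BJ)/def2-SVP to ωB97X-D/6-311+G(d,p)//B3LYP-D3(BJ)/def2-SVP the barrier, counted from the separated molecules, rises by 4.6 kcal/mol; both barriers are in electronic energy in the gas phase.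

One last variation remains. Start with the first continuum treatment: at B3LYP-D3(BJ)/def2-SVP, in electronic energy, a conductor-like polarizable continuum model of toluene in place of the gas phase moves the barrier, counted from the separated molecules, by 0.2 kcal/mol: the two values count as about the same. For the second treatment of that solvent, at B3LYP-D3(BJ)/def2-SVP, in electronic energy, the SMD (solvation model based on density) continuum model of toluene in place of the gas phase moves the barrier, counted from the separated molecules, by 0.8 kcal/mol: the two values count as about the same. Then comes a different solvent: at B3LYP-D3(BJ)/def2-SVP, in electronic energy, a conductor-like polarizable continuum model of acetonitrile in place of the gas phase moves the barrier, counted from the separated molecules, by 0.4 kcal/mol: the two values count as about the same. Its second treatment closes the round: at B3LYP-D3(BJ)/def2-SVP, in electronic energy, the SMD (solvation model based on density) continuum model of acetonitrile in place of the gas phase moves the barrier, counted from the separated molecules, by 0.6 kcal/mol: the two values count as about the same.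

Where does the step lead? The step has a -14.7 kcal/mol reaction energy at ωB97M-V/def2-TZVP//B3LYP-D3(BJ)/def2-SVP in the gas phase, in electronic energy, between the separate, relaxed molecules of the two sides. The blind forecast of -16.0 kcal/mol for the reaction energy in electronic energy between the separate, relaxed molecules of the two sides at ωB97M-V/def2-TZVP//B3LYP-D3(BJ)/def2-SVP in the gas phase lies 1.3 kcal/mol under the calculated value and counts as a hit. The path shows a -10.4 kcal/mol reaction energy at ωB97M-V/def2-TZVP//B3LYP-D3(BJ)/def2-SVP in the gas phase, in electronic energy, between the minima at the two ends of the path. The path also shows a -5.6 kcal/mol reaction energy at B3LYP-D3(BJ)/def2-SVP in the gas phase, in electronic energy, between the minima at the two ends of the path.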